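`CC(C)/[CH:8]=[N+:2](/C)[CH2-:1].C[C:9]#[CH:4]>>CC(C)[C@@H:8]1[N:2](C)[CH2:1][CH:4]=[C:9]1C`

`C/[N+:2]([CH2-:1])=[CH:8]/c1ccccc1.C[C:9]#[CH:4]>>C[N:2]1[CH2:1][CH:4]=[C:9](C)[C@H:8]1c1ccccc1`

One class holds both reactions shown: taken from left to right as drawn, either one is a 1,3-dipolar cycloaddition of an azomethine ylide to an alkyne.

In the isopropyl member and the phenyl member alike, the alkyne on the left-hand side is the same: a three-carbon chain with a methyl group on C9, a hydrogen on C4 and the triple bond C9-C4 between them. The ylide is also the same apart from one group: C1 is a methylene end with the formal negative charge, N2 has the formal positive charge and a methyl group, and C8 is double-bonded to N2. The right-hand side of each member is one molecule with a ring of five atoms, running N2, C1, C4, C9, C8. Two bonds form, C8-C9 and C1-C4. C8-N2 drops to a single bond, the triple bond C9-C4 is now the double bond of the ring, and the formal charges on C1 and N2 are gone. The one group that is changed is an isopropyl group in the isopropyl member and a phenyl group in the phenyl member. On either side it stands directly on C8, an atom whose bonds change: on the left-hand side at the carbon end of the double bond to N2, on the right-hand side at the ring carbon between N2 and C9.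

The four numbers rest on the structures optimised at B3LYP-D3(BJ)/def2-SVP; either member's reaction energy is a difference between the separate, relaxed molecules of the two sides: right-hand side less left-hand side; the four reaction energies are electronic energies, computed for the gas phase; a difference of 1.0 kcal/mol or less is too close to call; above that, the lower reaction energy is the more negative or less positive one.

The isopropyl member's reaction energy at B3LYP/def2-SVP amounts to -76.3 kcal/mol, the phenyl member's to -73.4 kcal/mol; the two differ by 2.9 kcal/mol, with the isopropyl member the lower.

At B3LYP-D3(BJ)/def2-SVP the isopropyl member shows a reaction energy of -84.4 kcal/mol, the phenyl member one of -81.2 kcal/mol: a difference of 3.2 kcal/mol, and the isopropyl member lies lower.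

The difference, the phenyl member's reaction energy less the isopropyl member's, is what a formal exchange would cost or give: the phenyl member's reaction forwards together with the isopropyl member's backwards.

From B3LYP/def2-SVP to B3LYP-D3(BJ)/def2-SVP, -8.1 kcal/mol is the shift of the isopropyl member's reaction energy and -7.8 kcal/mol that of the phenyl member's; with its sign, the difference is +2.9 kcal/mol before and +3.2 kcal/mol after the change, 0.3 kcal/mol apart.

For 876 counted pairs from 582 reactions of the class, one reaction energy shifts by 7.5 kcal/mol and a pair's difference by 0.6 kcal/mol (median sizes); in eight pairs out of ten the difference changes by 1.2 kcal/mol at most; for the 784 pairs that can be ranked at B3LYP/def2-SVP, the ranking at B3LYP-D3(BJ)/def2-SVP is the same in 755, reversed in none and too close to call in 29; the pairs counted for the class include this pair.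

On a further pair from this class, no correction is applied: the difference at B3LYP/def2-SVP is taken over at B3LYP-D3(BJ)/def2-SVP, and eight times out of ten that misses by 1.2 kcal/mol or less; in 755 of the 784 ranked pairs the lower member stays the same; for a single reaction energy the median shift is 7.5 kcal/mol: at least twice a difference's 0.6 kcal/mol; the 1.2 kcal/mol reflects how the differences scatter, not how accurate either level is.

This pair: a change of 0.3 kcal/mol in the difference, within the 1.2 kcal/mol that covers eight pairs in ten; at B3LYP/def2-SVP as at B3LYP-D3(BJ)/def2-SVP, the lower reaction energy belongs to the isopropyl member.

How often such an estimate holds was counted on some computed cases of the class; for further cases it may hold less often.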